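Six atoms make up the ring in which the bonds change, and the drawing shows where they come from: `CC(=O)O/[CH:7]=[CH:4]\[CH:3]=[CH2:2].c1coc([CH:5]=[O:6])n1>>CC(=O)O[C@@H:7]1[CH:4]=[CH:3][CH2:2][C@H:5](c2ncco2)[O:6]1`. As drawn, from left to right, this step is a hetero-Diels-Alder reaction of a diene with a heterodienophile. Partner A is `[CH2:2]=[CH:3]/[CH:4]=[CH:7]\OC(C)=O`, which bears C2, C3, C4 and C7, and partner B is `[O:6]=[CH:5]c1ncco1`, which bears C5 and O6. Reading the two sides against each other, I see two new bonds: C2-C5 forms between the methylene end of partner A and the aldehyde carbon of partner B, and C7-O6 forms between the aldehyde oxygen and the carbon that carries the acetoxy group. No bond breaks in the drawing. C2-C3 and C4-C7 drop to single bonds, C5-O6 drops to a single bond, and C3-C4 rises to a double bond inside the six-membered product ring. C5 also carries the oxazole ring.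

The questions I want answered are plain. How close are the two ends at the transition state? Which partner gives electrons? What does it cost to bend each partner into shape? How high is the climb, and where does the step end?

This is the exo transition state, and the optimised structure has C2-C5 at 2.11 Å and C7-O6 at 1.98 Å at the transition state. The finished ring has a C2-C5 distance of 1.54 Å at the product end of the path and a C7-O6 distance of 1.40 Å. The bond orders are of Wiberg's kind, in the IAO basis and the charges are IAO charges, at B3LYP-D3(BJ)/def2-SVP. Read that way, the saddle point has C2-C5 with a bond order of 0.44 at the transition state and C7-O6 with a bond order of 0.36. The chain of partner A shows C3-C4 with a bond order of 1.48, C2-C3 with a bond order of 1.39 and C4-C7 with a bond order of 1.33. The two forming bonds have made 41% of their change in bond order on average, and the saddle point is central. The path has a single stage.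

Turning to the electrons, partner A has given up 0.27 e of charge at the transition state. Among the frontier orbitals, the gap from the HOMO of partner A to the LUMO of partner B at B3LYP-D3(BJ)/def2-SVP, 3.9 eV, is smaller than the gap from the HOMO of partner B to the LUMO of partner A at B3LYP-D3(BJ)/def2-SVP, 6.3 eV.

Now the energy. What follows is enthalpy at ωB97M-V/def2-TZVP on geometries from B3LYP-D3(BJ)/def2-SVP in the gas phase, with each barrier counted from the separated molecules, wherever nothing else is named. For the bending, the electronic distortion energy of partner B at B3LYP-D3(BJ)/def2-SVP in the gas phase, 14.7 kcal/mol, is smaller than that of partner A, 30.8 kcal/mol. The 30.8 kcal/mol of electronic energy to distort partner A, the 14.7 kcal/mol of electronic energy to distort partner B and the electronic interaction energy of -29.1 kcal/mol between them add up to the barrier of 16.4 kcal/mol in electronic energy above the separated molecules at B3LYP-D3(BJ)/def2-SVP in the gas phase. The calculation puts the step at a barrier of 23.2 kcal/mol above the separated molecules, in enthalpy at ωB97M-V/def2-TZVP//B3LYP-D3(BJ)/def2-SVP in the gas phase. The step ends with a reaction energy of -29.4 kcal/mol between the separate, relaxed molecules of the two sides, in enthalpy at ωB97M-V/def2-TZVP//B3LYP-D3(BJ)/def2-SVP in the gas phase.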